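The diene `[CH2:9]=[CH:2][CH:7]=[CH2:6]` carries only hydrogen on its four carbons: C9 and C6 are the methylene ends, C2 and C7 the inner pair. Its partner `[CH2:8]=[C:3](C)[N+](=O)[O-]` has one double bond, C8-C3. C8 is a bare methylene end, while C3 bears both a methyl group and a nitro group.

Which bonds must change to reach `C[C@:3]1([N+](=O)[O-])[CH2:6][CH:7]=[CH:2][CH2:9][CH2:8]1`? The product is a six-membered carbocycle, so the two ends of the diene have to be tied to the two alkene carbons. C9-C8 forms, and C6-C3 forms. Within the diene, C9-C2 drops to a single bond and C7-C6 drops to a single bond, while C2-C7 rises to a double bond. In the alkene, C8-C3 drops to a single bond. C3 ends up as a stereocentre that holds the methyl group, the nitro group and two ring carbons.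

What does the saddle point look like? In the optimised structure the reacting atoms form a ring of six atoms, and the arrangement is exo. This geometry, like the minima on both sides, was found at B3LYP-D3(BJ)/def2-SVP in the gas phase. Every other level named below is a single point on those structures.

How high is the climb, and how does the answer depend on the level that is asked? A convention comes before any energy: barriers are counted from the separated molecules; unless something else is named they are given in electronic energy, in the gas phase, at B3LYP-D3(BJ)/def2-SVP.

What happens when only the basis set is exchanged? Here going from B3LYP-D3(BJ)/def2-SVP to B3LYP-D3(BJ)/6-31G(d)//B3LYP-D3(BJ)/def2-SVP, in electronic energy in the gas phase, moves the barrier, counted from the separated molecules, by 0.8 kcal/mol, which counts as about the same.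

What does the next level, with the basis set just reached, do to the number? In the calculation, going from B3LYP-D3(BJ)/def2-SVP to M06-2X/6-31G(d)//B3LYP-D3(BJ)/def2-SVP, in electronic energy in the gas phase, raises the barrier, counted from the separated molecules, by 1.8 kcal/mol.

Two range-separated levels remain. For the one with the diffuse Pople basis, going from B3LYP-D3(BJ)/def2-SVP to ωB97X-D/6-311+G(d,p)//B3LYP-D3(BJ)/def2-SVP, in electronic energy in the gas phase, raises the barrier, counted from the separated molecules, by 6.0 kcal/mol. For the other, going from B3LYP-D3(BJ)/def2-SVP to ωB97M-V/def2-TZVP//B3LYP-D3(BJ)/def2-SVP, in electronic energy in the gas phase, raises the barrier, counted from the separated molecules, by 7.2 kcal/mol.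

Where does each level place the product relative to the two starting molecules? The geometry's own level yields a reaction energy of -48.7 kcal/mol in electronic energy between the separate, relaxed molecules of the two sides at B3LYP-D3(BJ)/def2-SVP in the gas phase. With the other basis set comes a reaction energy of -48.1 kcal/mol in electronic energy between the separate, relaxed molecules of the two sides at B3LYP-D3(BJ)/6-31G(d)//B3LYP-D3(BJ)/def2-SVP in the gas phase. The third level has a reaction energy of -54.6 kcal/mol in electronic energy between the separate, relaxed molecules of the two sides at M06-2X/6-31G(d)//B3LYP-D3(BJ)/def2-SVP in the gas phase. Then there is a reaction energy of -51.1 kcal/mol in electronic energy between the separate, relaxed molecules of the two sides at ωB97X-D/6-311+G(d,p)//B3LYP-D3(BJ)/def2-SVP in the gas phase, and finally a reaction energy of -49.7 kcal/mol in electronic energy between the separate, relaxed molecules of the two sides at ωB97M-V/def2-TZVP//B3LYP-D3(BJ)/def2-SVP in the gas phase.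

And the barriers themselves, set side by side? For this exo saddle point, the barrier in electronic energy above the separated molecules in the gas phase, always with the saddle point and the minima on both sides as optimised at B3LYP-D3(BJ)/def2-SVP, comes to 10.6 kcal/mol at B3LYP-D3(BJ)/def2-SVP, 9.8 kcal/mol at B3LYP-D3(BJ)/6-31G(d), 12.3 kcal/mol at M06-2X/6-31G(d), 17.8 kcal/mol at ωB97M-V/def2-TZVP and 16.5 kcal/mol at ωB97X-D/6-311+G(d,p).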